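Start with what is drawn. The reactant `[H]/[N:4]=[CH:5]/C[CH2:6][NH:1][NH2:9]` is an open chain. At one end sits an imine: N4, which bears one hydrogen, is double-bonded to C5. C5 is joined to an unlabelled methylene group, and that methylene is joined to C6, itself a methylene. C6 carries a hydrazinyl group through N1, and N1 is bonded to the terminal N9, which holds H9. The products are the cyclopropylamine `C1[CH:5]([NH2:4])[CH2:6]1` and diazene `[H]/[N:9]=[N:1]/[H]`.

Four bonds are made or lost on paper. C6-C5 forms, and with the methylene between these two carbons that gives a ring of three carbons. N4-H9 forms, which turns the imine nitrogen into an amino group. C6-N1 breaks and N9-H9 breaks, which sets the two nitrogens free as a separate molecule. Going round H9, N9, N1, C6, C5 and N4, the reacting atoms make a ring of six.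

What would one expect from the structures alone? The forecaster reasoned that all the motions are coupled through one cyclic arrangement with a single saddle, so it expected the path to run in one stage. The forecaster thought that the hydrogen transfer would be the easy part and that the carbon side would be the weak link. It reasoned that C6 would have to let go of nitrogen and would find relief in the bond to C5 only towards the end, so the carbon-nitrogen cleavage should change before the carbon-carbon closure. The forecaster judged the products, a small ring plus diazene, to be costly, so it expected a transition state that would look like the products and would lie late. It also guessed a barrier, which it expected to be high for a step of this kind.

Now walk along the path. Two conventions are needed for that: by bond order is meant the Wiberg bond order in the IAO basis, and unless something else is named, an energy here is an electronic energy at B3LYP-D3(BJ)/def2-SVP in the gas phase, and a barrier is counted from the minimum at the reactant end of the path.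

The place to look at is the six-membered ring of reacting atoms, with H9 between its two nitrogens and C6 between N1 and C5. The calculation gives the following for a point on the way up: 25% into the stretch of the path in which the bonds change, the electronic energy at B3LYP-D3(BJ)/def2-SVP in the gas phase stands at 38.3 kcal/mol above the minimum at the reactant end of the path; C6-C5 is 2.26 Å long (bond order 0.05), N4-H9 is 1.73 Å long (0.10), C6-N1 is 1.91 Å long (0.83), N9-H9 is 1.03 Å long (0.81).

What to watch next is the hydrogen, which has to pass from one nitrogen to the other. On these two bonds the calculation is clear: along the path N9-H9 and N4-H9 change together.

Where does the top of the path lie? According to the calculation, the transition state lies at 57% of the stretch of the path in which the bonds change. On the position: the blind forecast that the transition state would be late holds: judged by how far the bond changes have come, the transition state is late.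

How high is it? The calculation gives a 68.2 kcal/mol barrier in electronic energy above the minimum at the reactant end of the path at B3LYP-D3(BJ)/def2-SVP in the gas phase. On the same geometries a second method gives a 79.0 kcal/mol barrier in electronic energy above the minimum at the reactant end of the path at ωB97M-V/def2-TZVP//B3LYP-D3(BJ)/def2-SVP in the gas phase. On the height: the blind forecast of 42.0 kcal/mol for the barrier in electronic energy above the minimum at the reactant end of the path at B3LYP-D3(BJ)/def2-SVP in the gas phase came out 26.2 kcal/mol too low.

Beyond the top, the things to look at are the three-carbon ring and the gap between C6 and the departing nitrogens. Close to the end of the stretch the calculation finds this: 99% into the stretch of the path in which the bonds change, the electronic energy at B3LYP-D3(BJ)/def2-SVP in the gas phase stands at 48.1 kcal/mol above the minimum at the reactant end of the path; C6-C5 is 1.66 Å long (bond order 0.87), N4-H9 is 1.03 Å long (0.86), C6-N1 is 2.45 Å long (0.06), N9-H9 is 1.96 Å long (0.06).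

Two questions on the course of the path remain. On its shape: the blind forecast that the path would run in one stage holds: along the path the bonds change in one stage. On the sequence at C6: the forecast that C6-N1 would change before C6-C5 along the path has the numbers leaning in its favour: they put C6-N1 ahead, though not by enough on every measure for a firm call.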